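`COC(=O)C[C:7]1([C:3](=[O:4])[N-:5][Br:2])CCC1`

Structures first. The drawn anion holds a ring of four carbons. One of those ring atoms, C7, is the reacting carbon: it carries a methylene arm that ends in the methyl ester group, plus the carbonyl carbon C3. C3 has O4 double-bonded to it and is single-bonded to N5. N5 bears the formal negative charge and the bromine Br2. The whole change as drawn: `COC(=O)C[C:7]1([C:3](=[O:4])[N-:5][Br:2])CCC1>>COC(=O)C[C:7]1([N:5]=[C:3]=[O:4])CCC1.[Br-:2]`.

The step drawn here, read from left to right, is a Hofmann rearrangement of an N-haloamide anion to an isocyanate and a halide ion.

Reading the two sides against each other: C7-N5 forms, C7-C3 breaks and N5-Br2 breaks. C3-N5 rises to a double bond. The negative charge drawn on N5 on the left stands on the bromide ion on the right. The ester arm and the ring look the same on both sides.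

Open questions for these notes. How high is the saddle point of this step above the anion? What happens to that number on the walk from bare electronic energy through the thermal terms to a free energy? How much does the handling of soft vibrations move it, and how much does the standard state? Where does the path end up?

I need a fixed reference before any number goes down. What follows is electronic energy at ωB97M-V/def2-TZVP on geometries from B3LYP-D3(BJ)/ma-def2-SVP (with p functions on hydrogen) in a conductor-like polarizable continuum model of water, with each barrier counted from the reactant at its lowest located minimum, wherever nothing else is named; the geometries were optimised in that medium too.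

The anion faces a barrier that comes to 20.0 kcal/mol in electronic energy above the reactant at its lowest located minimum at ωB97M-V/def2-TZVP//B3LYP-D3(BJ)/ma-def2-SVP (with p functions on hydrogen) in a conductor-like polarizable continuum model of water, and that is my anchor for the whole walk. The next rung is zero-point energy, where the step has a barrier that comes to 18.3 kcal/mol in electronic energy with zero-point energy above the reactant at its lowest located minimum at ωB97M-V/def2-TZVP//B3LYP-D3(BJ)/ma-def2-SVP (with p functions on hydrogen) in a conductor-like polarizable continuum model of water. Enthalpy comes next, and here the step has a barrier that comes to 18.6 kcal/mol in enthalpy above the reactant at its lowest located minimum at ωB97M-V/def2-TZVP//B3LYP-D3(BJ)/ma-def2-SVP (with p functions on hydrogen) in a conductor-like polarizable continuum model of water. Then comes free energy, harmonic for now, which gives a barrier that comes to 17.6 kcal/mol in free energy (harmonic, 1 atm) above the reactant at its lowest located minimum at ωB97M-V/def2-TZVP//B3LYP-D3(BJ)/ma-def2-SVP (with p functions on hydrogen) in a conductor-like polarizable continuum model of water.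

Note to self on the soft vibrations. The treatment of low modes after Grimme gives each vibration an entropy between that of a harmonic oscillator and that of a free rotor, closer to the rotor the softer the vibration, while zero-point energy and enthalpy stay harmonic. With that treatment the same saddle point carries a barrier that comes to 17.8 kcal/mol in free energy (low modes after Grimme, 1 atm) above the reactant at its lowest located minimum at ωB97M-V/def2-TZVP//B3LYP-D3(BJ)/ma-def2-SVP (with p functions on hydrogen) in a conductor-like polarizable continuum model of water.

The standard state is the last switch to flip. In the harmonic treatment it brings a barrier that comes to 17.6 kcal/mol in free energy (harmonic, 1 M) above the reactant at its lowest located minimum at ωB97M-V/def2-TZVP//B3LYP-D3(BJ)/ma-def2-SVP (with p functions on hydrogen) in a conductor-like polarizable continuum model of water. With low modes after Grimme it brings a barrier that comes to 17.8 kcal/mol in free energy (low modes after Grimme, 1 M) above the reactant at its lowest located minimum at ωB97M-V/def2-TZVP//B3LYP-D3(BJ)/ma-def2-SVP (with p functions on hydrogen) in a conductor-like polarizable continuum model of water.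

Now the far end of the path, where `COC(=O)CC1(N=C=O)CCC1` and `[Br-]` stand. The step has a -42.3 kcal/mol reaction energy in electronic energy between the minima at the two ends of the path at ωB97M-V/def2-TZVP//B3LYP-D3(BJ)/ma-def2-SVP (with p functions on hydrogen) in a conductor-like polarizable continuum model of water. The path also shows a -45.6 kcal/mol reaction energy in electronic energy between the minima at the two ends of the path at B3LYP-D3(BJ)/ma-def2-SVP (with p functions on hydrogen) in a conductor-like polarizable continuum model of water.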